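`c1ccc([C:5]#[N+:4][S-:8])cc1.COC[CH:7]=[CH2:3]`

Nothing on trust: C5-C3 and S8-C7 have to be made, and no bond has to be broken outright, as the drawing lets anyone check: `c1ccc([C:5]#[N+:4][S-:8])cc1.COC[CH:7]=[CH2:3]>>COC[C@@H:7]1[S:8][N:4]=[C:5](c2ccccc2)[CH2:3]1`. As drawn, from left to right, this step is a 1,3-dipolar cycloaddition of a nitrile sulfide to an alkene.

Check the left side atom by atom. C5 carries the phenyl ring and is triply bonded to N4. N4 bears the formal plus charge, and S8, at the other end of that chain, bears the formal minus charge. In the partner, C3 is a methylene end doubly bonded to C7, and C7 carries the methoxymethyl group.

Now the right side. C5 is joined to C3, S8 is joined to C7, and S8 stays bonded to N4. So the sulfur sits on the carbon with the substituent, and C5 sits on the methylene end. C5-N4 is drawn double there, and C3-C7 drops to a single bond. The phenyl ring and the methoxymethyl group keep their drawn bonds. The product as drawn holds a five-membered ring of one sulfur, one nitrogen and three carbons. Three of those ring atoms come from the nitrile sulfide and two from the alkene. The product carries no formal charge at any atom.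

All of that is drawing. The numbers need terms. For them, unless something else is named, barriers are counted from the complex of the two partners and given in electronic energy, in the gas phase, at B3LYP-D3(BJ)/def2-SVP. Equally, by bond order is meant the Wiberg bond order in the IAO basis.

How high is the barrier to joining C5 to C3 and S8 to C7? The calculation finds a barrier that comes to 14.3 kcal/mol in electronic energy above the complex of the two partners at B3LYP-D3(BJ)/def2-SVP in the gas phase. Beside it stands a barrier that comes to 16.1 kcal/mol in electronic energy above the complex of the two partners at ωB97M-V/def2-TZVP//B3LYP-D3(BJ)/def2-SVP in the gas phase.

Where does the transition state lie? 35% of the stretch of the path in which the bonds change lies before the transition state. And how far have the two forming bonds come by then? The two forming bonds have made 25% of their change in bond order at the transition state, on average: by that measure (under 40% early, over 60% late) it is early; where it lies on the way, in per cent of the stretch, is another measure. As for the course of the step, the path runs in one stage.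

Past the saddle, the same four atoms need checking: what separates C5 from C3, and S8 from C7, there? The point at 51% of the stretch of the path in which the bonds change has an electronic energy at B3LYP-D3(BJ)/def2-SVP in the gas phase of 10.9 kcal/mol above the complex of the two partners, with 2.03 Å for C5-C3 (bond order 0.54), 2.64 Å for S8-C7 (0.43).

Push the same test on: what do C5-C3 and S8-C7 show at the far edge of the stretch? The point at 99% of that stretch has an energy of -26.6 kcal/mol, with 1.55 Å for C5-C3 (bond order 0.97), 2.10 Å for S8-C7 (0.86).

From the point at 99% of that stretch the energy has 10.2 kcal/mol yet to fall to the minimum at the product end of the path. The path closes with a -36.8 kcal/mol reaction energy in electronic energy between the minima at the two ends of the path at B3LYP-D3(BJ)/def2-SVP in the gas phase. This step's reaction energy is better taken from ωB97M-V/def2-TZVP, which on the same geometries gives -46.6 kcal/mol.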